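`CC(=O)/[CH:6]=[CH:9]/[CH2:1][O:5][C:7](C)=[CH2:2]>>CC(=O)[C@H:6]([CH2:2][C:7](C)=[O:5])[CH:9]=[CH2:1]`

`C[C:7](=[CH2:2])[O:5][CH2:1]/[CH:9]=[CH:6]/C1OCCO1>>C[C:7]([CH2:2][C@@H:6](C1OCCO1)[CH:9]=[CH2:1])=[O:5]`

Taken from left to right as drawn, the one reaction is a Claisen-type [3,3]-sigmatropic rearrangement of an allyl vinyl or allyl aryl ether, sulfide or amine and so is the other.

The single change between the two structures is the group on C6: an acetyl group in the acetyl member, and in the 1,3-dioxolan-2-yl member a five-membered ring of three carbons and two oxygens, joined through the carbon between its oxygens. On the left-hand side of each reaction stands an open-chain ether, in which O5 links the methylene carbon C1 to C7. C7 carries a methyl group and a double bond to the methylene end C2, and C1 is attached to C9, which is double-bonded to C6. On the right-hand side stands a methyl ketone, with C7 as its carbonyl carbon, whose C2 is attached to C6; C6 also carries a vinyl group made up of C9 and C1. In both members a new bond C2-C6 forms and the bond O5-C1 breaks. C7-O5 and C1-C9 each rise to a double bond, and C2-C7 and C9-C6 each drop to a single bond. The changed group sits directly on an atom whose bonds change, on each side of each reaction: C6 is a doubly bonded carbon on the left-hand side and the carbon that holds the new bond on the right-hand side.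

Two reaction energies within 1.0 kcal/mol of each other are too close to call; otherwise the more negative one is named as the lower; either member's reaction energy is a difference between the reactant and the product, each at its lowest located minimum: right-hand side less left-hand side; the four numbers rest on the structures optimised in the gas phase; only the medium changes; the reaction energies stay electronic and at B3LYP-D3(BJ)/def2-SVP. Taken in the gas phase, the reaction energy is -18.4 kcal/mol in the acetyl member's case and -21.6 kcal/mol in the 1,3-dioxolan-2-yl member's: the 1,3-dioxolan-2-yl member is lower in reaction energy by 3.2 kcal/mol. In a conductor-like polarizable continuum model of acetonitrile the acetyl member shows a reaction energy of -18.3 kcal/mol, the 1,3-dioxolan-2-yl member one of -22.2 kcal/mol: the 1,3-dioxolan-2-yl member is lower in reaction energy by 3.9 kcal/mol. The difference, the 1,3-dioxolan-2-yl member's reaction energy less the acetyl member's, is itself a reaction energy: that of a formal exchange, the 1,3-dioxolan-2-yl member's reaction run forwards and the acetyl member's run backwards. As the medium changes, the acetyl member's reaction energy shifts by +0.1 kcal/mol, the 1,3-dioxolan-2-yl member's by -0.6 kcal/mol; the difference reads -3.2 kcal/mol in the gas phase and -3.9 kcal/mol in the conductor-like model of acetonitrile and so changes by 0.7 kcal/mol. For this class the count runs over 1,477 pairs, which draw on 1,515 reactions: the median sizes are 1.1 kcal/mol for the shift of a reaction energy and 0.5 kcal/mol for the change of a difference; in eight pairs out of ten the change stays at 1.1 kcal/mol or less; a lower member is named in the gas phase in 1,083 pairs; in the conductor-like model of acetonitrile that member stays lower in 952, gives way in none, and the call is too close in 131; this pair is part of that count. If a further pair from the class is to be judged, take the difference in the conductor-like model of acetonitrile to be its value in the gas phase: within 1.1 kcal/mol of that value eight times out of ten; in 952 of the 1,083 ranked pairs the lower member stays the same; the 0.5 kcal/mol of a difference compares with 1.1 kcal/mol for a reaction energy on its own: at least double; the 1.1 kcal/mol reflects how the differences scatter, not how accurate the continuum model is. The rule, applied to this pair, misses by 0.7 kcal/mol, within the 1.1 kcal/mol allowed; the 1,3-dioxolan-2-yl member stays the lower member, in the gas phase and in the conductor-like model of acetonitrile.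

How often such an estimate holds was counted on some computed cases of the class; for further cases it may hold less often.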